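`[Au+:3]<-1(<-[P:5](C(C)C)(C(C)C)C(C)C)<-[C:1](c2cc(cc(c2[NH2:4])[O:7]C)/C=C/C(OCCCc2ccc(O)cc2)=O)#[C:2]1C`

We start with what both sides of the board share: the Au3-P5 bond, the N4-H4 bond, the methoxy group at O7, and the acrylate ester with its propyl tether to a phenol. We write the step out: `[Au+:3]<-1(<-[P:5](C(C)C)(C(C)C)C(C)C)<-[C:1](c2cc(cc(c2[NH2:4])[O:7]C)/C=C/C(OCCCc2ccc(O)cc2)=O)#[C:2]1C>>[Au:3](<-[P:5](C(C)C)(C(C)C)C(C)C)[C:1]1c2c([NH2+:4][C:2]=1C)c(cc(/C=C/C(=O)OCCCc1ccc(O)cc1)c2)[O:7]C`. In the starting complex Au3 bears triisopropylphosphine, along with the triple bond C1-C2, which carries the aryl ring on C1 and the methyl group on C2. Both energies and geometries were computed with OrbMol v2 (a neural network potential). The ring carbon bonded to the one bearing C1 carries the amine N4. In the drawing C2-N4 forms, and Au3-C2 breaks. What happens here is the closure of a five-membered ring by a neighbouring heteroatom on a gold-bound alkyne. The complex is a singly charged cation, taken without a counterion.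

The forecaster had the drawing, the kind of step, the method and a note on the starting form, but no number. The forecaster took the phosphine for a strong donor that kept gold a linear cation and took some electrophilicity from the bound triple bond, with its bulk too far from the reacting edge to matter. It reasoned that attack at C2 required gold to slip towards C1, stretching the contact with C2 well beyond its side-on value. The forecaster judged N4 a modest nucleophile, its lone pair shared with the ring and drained further by the acrylate ester, and reasoned that O7 gave back a little and held a weak hydrogen bond to H4 that was to strengthen as N4 took on positive charge. The endo closure struck the forecaster as strained, with the alkyne bending and nitrogen twisting out of conjugation, and it settled on a moderate barrier in place of a free collapse. The forecaster counted the new carbon-nitrogen and gold-carbon sigma bonds for the product, weighed the charge gathered on a bare ammonium nitrogen and the lost aniline conjugation against them, and judged the step only moderately downhill. With that modest driving force, the forecaster placed the saddle about central to slightly early, with gold already largely on C1.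

Now we put the calculation on the board. OrbMol v2 was fitted to ωB97M-V/def2-TZVPD; a small network taught at that level on similar steps corrected its electronic energies. Zero-point energy is left out of the electronic energies. The measure is gas-phase electronic energy, from the starting minimum, where nothing else is named. We find a saddle point 14.8 kcal/mol above the start in electronic energy. A single starting conformer stands behind the barrier. The forecast of 12.0 kcal/mol for the barrier in electronic energy turned out 2.8 kcal/mol too low. We also write down a free energy barrier of 15.3 kcal/mol at 298 K and one atmosphere (low modes treated after Grimme). Thermal terms were taken from the uncorrected potential. The end lies 5.2 kcal/mol below the start in electronic energy. On the end minus the start in electronic energy the forecaster named -8.0 kcal/mol, which is 2.8 kcal/mol too low. In free energy at 298 K, the end minus the start is -1.2 kcal/mol.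

We turn to the geometry. How far has the new bond come? C2-N4 moves from 2.30 Å at the top of the barrier to 1.52 Å in the final form. On C2-N4 in the transition structure the forecaster named 2.05 Å, which is 0.25 Å too short. What does gold do meanwhile? At the top of the barrier Au3-C2 is 2.78 Å; it is 2.31 Å in the starting form and 3.09 Å in the final form. The guess for Au3-C2 at the saddle point, 2.80 Å, lay 0.02 Å too long. Au3-C1 passes from 2.30 Å through 2.11 Å at the top of the barrier to 2.07 Å. The angle Au3-C1-C2 goes from 75° in the starting form to 108° at the top of the barrier and to 129° in the final form. C1-C2 comes to 1.26 Å at the top of the barrier, against 1.22 Å in the starting form and 1.34 Å in the final form. We check the phosphorus end as well. In the starting form Au3-P5 is 2.31 Å, at the top of the barrier 2.31 Å, in the final form 2.32 Å. At the top of the barrier the angle P5-Au3-C1 is 174°, in the final form 176°. And what happens between H4 and O7? The contact H4···O7 measures 2.5 Å at the top of the barrier, against 2.2 Å in the starting form and 2.9 Å in the final form. The contact lengthens, so the forecaster's guess that this hydrogen bond would strengthen did not hold.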